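The step under discussion is drawn as `C(n1c(sc(CCO)c1C)=O)c1c(nc(cc1)C)/[NH+:5]=[C:9](\C)c1ccc(cc1)F.c1c[cH:8][c:1](C)[nH:2]1.c1ccccc1OP([O-])(=O)Oc1ccccc1>>c1c(c(nc(C)c1)[NH:5][C@:9]([C@H:8]1[C:1](=[NH+:2]C=C1)C)(c1ccc(cc1)F)C)Cn1c(c(CCO)sc1=O)C.c1cccc(c1)OP([O-])(=O)Oc1ccccc1`. The forecaster thought first that the pyrrole ring would pay a price in this step that no loss of a proton would repay. It expected attack through C8 to be intrinsically less favourable than attack at the alpha position, because the resulting cation should be less delocalised. The forecaster judged C9 a demanding target, since it would become a quaternary centre next to a new tertiary centre at C8. It argued that conjugation with the fluoroaryl ring would reduce the electrophilicity of C9. It also expected the phosphate to partly neutralise the cation. The forecaster reasoned that other features should lower the barrier. Pyrrole was thought to be a very strong carbon nucleophile. The forecaster thought the phosphate could stabilise the proton on N2 as charge moved there. It assumed an assembled ion pair at the outset, and it reasoned that the entropy cost of association should be largely paid. The forecaster concluded on one figure for the barrier from this balance. It reasoned that the step would be uphill or roughly neutral, so that the transition state should be somewhat late. It expected the forming C9-C8 bond to have a length typical of cationic additions to iminium carbons at a hindered centre.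

The drawing itself fixes the following. The new bond C9-C8 joins the carbon that carries a methyl group, a fluorophenyl ring and N5 to a ring carbon of the pyrrole, the neighbour of C1, which bears a methyl group. In the drawn product C9-N5 falls to a single bond, C8-C1 becomes a single bond, and C1-N2 becomes double. The diphenyl phosphate stands unchanged on both sides of the arrow.

The change drawn is an addition of an indole or pyrrole to an iminium ion, with a phosphate beside both. Both energies and geometries were taken from a neural network potential named OrbMol v2. Gas-phase free energy (1 atm, 298 K, Grimme's treatment of low modes) is meant, counted from the path's first minimum, unless noted; at the reactant end the molecules form one complex. The calculation finds a barrier of 15.2 kcal/mol. The blind forecast of 17.0 kcal/mol for the barrier came out 1.8 kcal/mol too high. For the step as a whole, the computed energies show an 11.3 kcal/mol reaction energy from start to end of the path, the products lying together as an ion pair. The barrier is that of one starting conformer.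

Now the bonds. Here bond orders are of Wiberg's kind, taken from GFN2-xTB. The optimised saddle point shows a C9-C8 bond order of 0.41 at the transition state. Beside it stand a C9-N5 bond order of 1.27, a C8-C1 bond order of 1.22 and a C1-N2 bond order of 1.43. On the product side the computed geometry has C9-C8 at 1.61 Å in the path's last minimum. The saddle point itself has C9-C8 measuring 2.04 Å in the transition state. The forecast of 2.05 Å for C9-C8 ended up 0.01 Å too long. The potential was built to copy ωB97M-V/def2-TZVPD. The energy of the saddle point was raised by four tenths of a kcal/mol, to agree with DFT on related steps.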